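`[CuH:3]<-1(<-[C:1]2N(C=CN2c2c(C)cccc2C)c2c(cccc2C)C)<-[CH:4](=[CH2:5]1)Cn1c(=O)n2c(c(CC)nc2)cn1`

Next to Cu3 we find the hydride H3 and the alkene C4-C5, held side-on, and we put the whole step on the board: `[CuH:3]<-1(<-[C:1]2N(C=CN2c2c(C)cccc2C)c2c(cccc2C)C)<-[CH:4](=[CH2:5]1)Cn1c(=O)n2c(c(CC)nc2)cn1>>[Cu:3]([C@@H:4]([CH3:5])Cn1ncc2c(CC)ncn2c1=O)<-[C:1]1N(c2c(cccc2C)C)C=CN1c1c(C)cccc1C`. In the starting complex Cu3 holds a dixylyl imidazolylidene carbene. We set that ligand aside for now and turn to the alkene. C5 is its terminal carbon, and C4 carries a methylene group that ends in a fused imidazotriazinone with an ethyl group. The step is the shift of a hydride from copper to the end carbon of a bound alkene. We read the labels again and write down the changes: as the drawing has it, C5-H3 forms while Cu3-H3 and Cu3-C5 break. In the final drawing C5 is a methyl group holding the former H3, and C4 has become a stereocentre that carries copper, a hydrogen, C5 and the methylene group. Both geometries and energies were obtained with a neural network potential, OrbMol v2; OrbMol v2 aims to copy ωB97M-V/def2-TZVPD; a small network trained at this level on similar steps corrected both geometries and energies. Now for the questions the drawing leaves open on the board. Which spin state do we assign to this copper complex? All three points were computed with paired spins, as a singlet. Can the hydride add the other way round, leaving the metal on the terminal carbon? The direction of addition was set by the drawing and not found by the calculation, and the direction with Cu3 on C5 is not told here. And does the hydride go for the alkene before it goes for the carbonyl or the fused rings? Whether the hydride would take another group of the molecule first was not examined. Shape comes next: when does H3 leave copper, when does it reach C5, and when does copper let go of C5? We begin at the metal end of the moving hydrogen. In the starting form Cu3-H3 is 1.57 Å, at the top of the barrier 1.61 Å. Now we go to the carbon end. C5-H3 goes from 1.59 Å at the top of the barrier to 1.09 Å in the final form. Then we follow the link from copper to the terminal carbon. Cu3-C5 reads 2.03 Å at the top of the barrier, against 2.02 Å in the starting form and 2.91 Å in the final form. The alkene ends as a saturated link in the drawing. At the top of the barrier C4-C5 stands at 1.45 Å; it is 1.38 Å in the starting form and 1.53 Å in the final form. Copper ends on the inner carbon. In the final form Cu3-C4 stands at 1.95 Å. The carbene stays on copper throughout. At the top of the barrier Cu3-C1 is 1.91 Å, in the final form 1.92 Å. Then we write up the energies. Barriers count from the first minimum, in gas-phase electronic energy. The hydride crosses an activation barrier of 12.2 kcal/mol. The path began from a single initial conformer. Past the top, the path runs on to the alkyl complex: the step ends 24.1 kcal/mol below its start. The electronic energies contain no zero-point energy, while a hydrogen moves in this step. The remaining steps of the cycle were not calculated.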